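`CC(=O)[N-:7][N+:9](C)=[CH2:3].COC[C:6]#[CH:4]`

C3-C6 and N7-C4 are the bonds to look for in this scheme: `CC(=O)[N-:7][N+:9](C)=[CH2:3].COC[C:6]#[CH:4]>>COC[C:6]1=[CH:4][N:7](C(C)=O)[N:9](C)[CH2:3]1`. The step drawn here, read from left to right, is a 1,3-dipolar cycloaddition of an azomethine imine to an alkyne.

The azomethine imine is a chain of three atoms, C3, N9 and N7. C3 is a methylene end, with two hydrogens and a double bond to N9. N9 carries a methyl group and the formal positive charge. N7 is joined to N9 by a single bond, carries the formal negative charge and bears an acetyl group, whose carbonyl carbon is attached directly to N7. The alkyne is a terminal one: C4 carries a single hydrogen, and C6 carries a methylene group that leads on through an oxygen to a methyl group, which makes a methoxymethyl substituent.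

Each partner offers two reacting ends: C3 and N7 at the ends of the chain, C6 and C4 at the ends of the triple bond. The drawing pairs them so that C3 meets C6, the carbon with the substituent, and N7 meets C4, the carbon with the hydrogen. In the same step C3-N9 drops to a single bond and C6-C4 drops to a double bond. Nothing leaves, and every atom of both molecules ends up in the product.

The product has a new five-membered ring of C3, N9, N7, C4 and C6, with its double bond between C6 and C4 and both formal charges gone. In it C6 bears the methoxymethyl group, C4 its hydrogen, N7 the acetyl group, N9 the methyl group and C3 two hydrogens.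

Geometries from B3LYP-D3(BJ)/def2-SVP; on them electronic energies in the gas phase, barriers from the separated molecules. At B3LYP-D3(BJ)/def2-SVP this step's barrier is 5.5 kcal/mol, at B3LYP-D3(BJ)/def2-TZVP 8.7 kcal/mol: a move by +3.2 kcal/mol. Of its class 53 steps are computed alike: for them that move has a median of +3.3 kcal/mol, and eight of ten lie between +2.9 kcal/mol and +4.3 kcal/mol: this step lies inside that span. Add the class's median to a barrier at B3LYP-D3(BJ)/def2-SVP: in eight of ten or more of these steps the sum lay within 1.0 kcal/mol of the barrier at B3LYP-D3(BJ)/def2-TZVP; on a next step of the class allow for as much. This step's own sum, 8.8 kcal/mol, misses its barrier at B3LYP-D3(BJ)/def2-TZVP by 0.1 kcal/mol: within the allowance.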